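`O=[C:7]=[O:1].[H]/N=[C:2](/C=C)[OH:4]`

Notes to self, carbon dioxide step. On one partner, C2 carries the hydroxyl oxygen O4, a doubly bonded nitrogen with one hydrogen on it, and a vinyl group. On the other, C7 sits between two doubly bonded oxygens, and O1 is one of them. Nothing else stands next to the reacting atoms. The reaction as drawn: `O=[C:7]=[O:1].[H]/N=[C:2](/C=C)[OH:4]>>[H]/N=[C:2](/C=C)[O:1][C:7](=O)[OH:4]`.

Reading the two sides against each other: C7-O4 forms, C2-O1 forms, C2-O4 breaks, and C7-O1 drops to a single bond. So the hydroxyl group moves from C2 onto C7, and O1 moves over to C2. The nitrogen and the vinyl group stay on C2, and the carbon-nitrogen double bond is drawn on both sides. At the transition state the reacting atoms form a ring of four atoms: C2, O1, C7, O4.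

From the structures alone, what would one guess? The forecaster reasoned that O4 would be a reasonable nucleophile toward the electrophilic C7. It reasoned that the nitrogen and the vinyl group would donate into C2 and make it a poor electrophile (a mistake, since the doubly bonded nitrogen withdraws electron density from C2), so on that premise O1 would arrive only as the hydroxyl group began to commit to C7. The forecaster thought that cleaving C2-O4 would be the hardest event and that this bond would not break until C2 had gained its new partner. The forecaster expected C7-O4 to run ahead of that cleavage. The path should then run in two stages, an addition-like phase and then the scission. The forecaster reasoned that poor orbital overlap in the four-center arrangement and the lack of a proton relay would set the height of the barrier. The forecaster concluded that the transition state should be late because the bond that breaks would be the last to go.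

Now along the path, from the reactant end. Conventions for the energies: the level is B3LYP-D3(BJ)/def2-SVP in the gas phase and the energies are given in electronic energy, unless something else is named; a barrier is counted from the complex of the two partners. And for the bonds: by bond order is meant the Wiberg bond order in the IAO basis.

What to look at on the way up are the three bonds around the ring, C7-O4, C2-O1 and C2-O4. At 26% of the stretch of the path in which the bonds change the electronic energy at B3LYP-D3(BJ)/def2-SVP in the gas phase is 43.6 kcal/mol above the complex of the two partners, with C7-O4 at 1.78 Å (bond order 0.33), C2-O1 at 2.23 Å (0.06), C2-O4 at 1.62 Å (0.73).

Next, where on the path does the top lie? The transition state comes at 49% of the stretch of the path in which the bonds change. That saddle point carries a barrier of 58.5 kcal/mol in electronic energy above the complex of the two partners at B3LYP-D3(BJ)/def2-SVP in the gas phase. Right beside it stands a barrier of 60.7 kcal/mol in electronic energy above the complex of the two partners at ωB97M-V/def2-TZVP//B3LYP-D3(BJ)/def2-SVP in the gas phase. The blind forecast of 45.0 kcal/mol for the barrier in electronic energy above the complex of the two partners at B3LYP-D3(BJ)/def2-SVP in the gas phase came out 13.5 kcal/mol too low. On where the saddle point falls, the blind forecast that the transition state would be late does not hold: judged by how far the bond changes have come, the transition state is central.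

Do the bonds change together or one after the other? Each of the three can be pinned to a place on the path. C7-O4 is half changed at 40% of the stretch of the path in which the bonds change, C2-O4 is half changed at 40% of that stretch, and C2-O1 is half changed at 66% of that stretch. What about the saddle point itself? At the transition state, C7-O4 is further along than C2-O1, and at the transition state, C2-O1 is less advanced than C2-O4. Along the path C2-O1 lags behind C7-O4. Along the path C2-O4 changes before C2-O1. The forecast that C2-O4 would not break until C2 had gained its new partner does not hold. For the pair C7-O4 and C2-O4, the blind forecast that C7-O4 would change before C2-O4 along the path stays open: the calculation does not settle it. The forecast that the path would run in two stages does not hold: the path has a single stage.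

Then the far side of the saddle point, with O1 and C2 as the atoms to watch. At 74% of the stretch of the path in which the bonds change the electronic energy at B3LYP-D3(BJ)/def2-SVP in the gas phase is 45.0 kcal/mol above the complex of the two partners, with C7-O4 at 1.40 Å (bond order 0.93), C2-O1 at 1.82 Å (0.55), C2-O4 at 2.10 Å (0.10). The point at 74% of that stretch is not the path's end: its energy stands 33.0 kcal/mol above the minimum at the product end of the path. The calculation finds a reaction energy in electronic energy between the minima at the two ends of the path at B3LYP-D3(BJ)/def2-SVP in the gas phase that comes to 12.0 kcal/mol.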